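`C[C:8]([CH:1]=[CH2:3])=[CH2:4].C[N:7]=[O:9]>>C[C:8]1=[CH:1][CH2:3][N:7](C)[O:9][CH2:4]1`

`C1CC1[C:8]([CH:1]=[CH2:3])=[CH2:4].C[N:7]=[O:9]>>C[N:7]1[CH2:3][CH:1]=[C:8](C2CC2)[CH2:4][O:9]1`

Each of the two reactions drawn here, read from left to right, is a hetero-Diels-Alder reaction of a diene with a heterodienophile.

What stays the same in the methyl member and the cyclopropyl member is the heterodienophile, nitrosomethane, in which a methyl group sits on N7 and N7 is double-bonded to O9. Both members also share the diene chain of C3, C1, C8 and C4, with double bonds at C3-C1 and C8-C4 and a single bond at C1-C8. The bond changes are common to the two reactions. C3-N7 forms, and C4-O9 forms in the same step. C3-C1, C8-C4 and N7-O9 each drop to a single bond, and C1-C8 rises to a double bond. The one group that is changed stands on C8: a methyl group in the methyl member and, in the cyclopropyl member, a three-membered carbon ring joined through one of its carbons. C8 is an inner carbon of the diene and carries neither new bond; it is bonded directly to C1 and to C4, a carbon that takes a new bond. Each product is a ring of six atoms, running O9, N7, C3, C1, C8, C4, with a methyl group on N7, the ring double bond at C1-C8 and the changed group still on C8.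

The zero of both barriers is the separated molecules; a gap is called only where it is larger than 1.0 kcal/mol; one set of geometries, from the gas phase, serves both media; the kind of energy and the level stay the same throughout: electronic energy, at B3LYP-D3(BJ)/def2-SVP. In the gas phase one finds a barrier of 12.1 kcal/mol for the methyl member and of 11.2 kcal/mol for the cyclopropyl member: the two lie 0.9 kcal/mol apart, too close to call. In a conductor-like polarizable continuum model of toluene the calculation gives 12.3 kcal/mol for the methyl member and 11.2 kcal/mol for the cyclopropyl member: the two lie 1.1 kcal/mol apart, and the cyclopropyl member has the lower barrier. With the change of medium the methyl member's barrier moves by +0.2 kcal/mol and the cyclopropyl member's by 0.0 kcal/mol; the gap, the cyclopropyl member's barrier less the methyl member's, goes from -0.9 kcal/mol to -1.1 kcal/mol: a move of 0.2 kcal/mol. Across 507 counted pairs of 515 reactions in this class, a single barrier moves by a median of 0.5 kcal/mol, the gap of a pair by a median of 0.3 kcal/mol, signs left aside; eight of ten gaps stay within 0.7 kcal/mol; among the 355 pairs with a called gap in the gas phase the order is the same in the conductor-like model of toluene for 337, the other way round for none and too close to call for 18; the count takes in this pair too. If a further pair of this class is in question, the gap in the gas phase stands for the gap in the conductor-like model of toluene, give or take 0.7 kcal/mol in eight cases of ten; a barrier by itself moves by 0.5 kcal/mol in the median, more than a gap (0.3 kcal/mol) but less than twice as far; how true the continuum model is lies outside these numbers. Here the gap moves by 0.2 kcal/mol, which is within the allowance of 0.7 kcal/mol; the order of the two is too close to call in the gas phase and called in the conductor-like model of toluene, with the cyclopropyl member the lower.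

How often such an estimate holds was counted on some computed cases of the class; for further cases it may hold less often.

The members are compared by their exo transition states, and the endo ones are left out. Outside that comparison, on the same geometries, the more reliable ωB97M-V/def2-TZVP gives gas-phase barriers of 22.5 kcal/mol for the methyl member and 21.6 kcal/mol for the cyclopropyl member.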